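Let us begin with what we can read off the board. Here is the dimethoxymethyl member, drawn with its labels: `COC(OC)[C:3]#[C:6][CH2:7][O:1][S:2]C>>COC(OC)[C:3](=[C:6]=[CH2:7])[S@:2](C)=[O:1]`. And here is the 2-furyl member, drawn the same way: `C[S:2][O:1][CH2:7][C:6]#[C:3]c1ccco1>>C[S@@:2](=[O:1])[C:3](c1ccco1)=[C:6]=[CH2:7]`. In both reactants O1 sits between S2 and the methylene carbon C7, C7 is joined to the alkyne carbon C6, and the partner of C6 across the triple bond is C3. In this one step C3-S2 forms and C7-O1 breaks. C3-C6 drops from a triple to a double bond, C6-C7 rises to a double bond, and O1-S2 rises to a double bond as well. Each product is an allene with a sulfoxide sulfur on C3, and the reacting atoms form a ring of five atoms at the transition state. The one thing we have changed is the group on C3, and C3 is an atom that gains a bond.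

From these structures the forecaster reasoned that C3 would take on partial negative character as sulfur arrives. The forecaster expected the furan ring to accept that charge through its pi system and to keep conjugation with the forming double bond. It reasoned that the dimethoxymethyl group could offer no such conjugation. The forecaster thought the group on C3 would act only as a perturbation at one end of the reacting ring. The forecaster expected the 2-furyl member to have the lower barrier, and it guessed the size of the gap as well.

For the energies from here on, unless the sentence names something else, read every energy as electronic energy at ωB97M-V/def2-TZVP on geometries from B3LYP-D3(BJ)/def2-SVP in the gas phase and every barrier as measured from the minimum at the reactant end of the path. On which member comes out below the other, the blind forecast that the 2-furyl member would have the lower barrier does not hold: the barrier in electronic energy above the minimum at the reactant end of the path at ωB97M-V/def2-TZVP//B3LYP-D3(BJ)/def2-SVP in the gas phase for the dimethoxymethyl member, 17.4 kcal/mol, is lower than that for the 2-furyl member, 21.2 kcal/mol. The blind forecast of 2.5 kcal/mol for the gap by which the 2-furyl member would lie below the other, both barriers taken in electronic energy above the minimum at the reactant end of the path at ωB97M-V/def2-TZVP//B3LYP-D3(BJ)/def2-SVP in the gas phase, came out 6.3 kcal/mol too large. We write the one difference on the board: the barrier in electronic energy above the minimum at the reactant end of the path at ωB97M-V/def2-TZVP//B3LYP-D3(BJ)/def2-SVP in the gas phase of the 2-furyl member lies 3.8 kcal/mol above that of the dimethoxymethyl member.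

Now we look at each transition state in turn. For what follows, the charges are IAO charges and the bond orders are of Wiberg's kind, in the IAO basis, at B3LYP-D3(BJ)/def2-SVP. The group stands on C3, so we ask about C3-S2, and then about C7-O1. At the transition state of the dimethoxymethyl member, C7-O1 is less advanced than C3-S2. How far have the two bonds come in each member? The mean share of their change in bond order that the two forming and breaking bonds have made at the transition state of the 2-furyl member, 51%, is smaller than that at the transition state of the dimethoxymethyl member, 58%. And how evenly do they change? The synchronicity at the transition state of the dimethoxymethyl member, 0.72, is smaller than that at the transition state of the 2-furyl member, 0.92. Where on the path do the saddle points stand? The transition state is central in both members.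

Next we go round the reacting atoms. At C3, the carbon that carries the group, the charge on C3 at the transition state of the dimethoxymethyl member, -0.16 e, is more negative than that at the transition state of the 2-furyl member, -0.10 e. Along the other side of the ring, the two members are about the same in the charge on C7 and the charge on O1, all at the transition state. Where does the step end? Each member arrives at its allene, and the reaction energy in electronic energy between the minima at the two ends of the path at ωB97M-V/def2-TZVP//B3LYP-D3(BJ)/def2-SVP in the gas phase for the dimethoxymethyl member, -4.2 kcal/mol, is lower than that for the 2-furyl member, -1.9 kcal/mol.

That leaves sulfur, the atom that moves: the charge on S2 at the transition state of the 2-furyl member, 0.72 e, is more negative than that at the transition state of the dimethoxymethyl member, 0.79 e. Does the charge on S2 go along with the barrier here?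

In this pair the lower barrier in electronic energy above the minimum at the reactant end of the path at ωB97M-V/def2-TZVP//B3LYP-D3(BJ)/def2-SVP in the gas phase goes with the more positive charge on S2 at the transition state.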